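`[O:3]=[CH2:4].C=C[CH:5](C)[NH2:1]`

On seeing the structures, the forecaster thought that two hydrogens would move in one cyclic, concerted event: H1 from N1 to O3 as a proton, H5 from C5 to C4 with its electron pair. The forecaster reasoned that two strong bonds would have to stretch at once. It reasoned that the ring would force both hydrogens through a poorly aligned passage. It thought that the lone pair on N1 should push H5 toward C4. It reasoned that the carbonyl carbon C4 should accept the hydride readily, and that O3 should take the proton. The forecaster judged the barrier by setting that help against the stretching of two bonds. The forecaster assumed that the step would be close to balanced in energy, and that the transition state should stand central, with both hydrogens shared between their two atoms. It expected the hydride to be the more advanced part of the transfer, so C4-H5 should still be stretched at the saddle point. H1-N1 should be only moderately elongated, with the proton transfer lagging slightly.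

Each of these links needs testing, so what can be read off before any number is asked for? Partner A is `C=C[CH:5](C)[NH2:1]`, which bears N1, C5, H5 and H1, and partner B is `[CH2:4]=[O:3]`, which bears O3 and C4. The H5-C5 and H1-N1 bonds break, the C4-H5 and O3-H1 bonds form, C5-N1 rises to a double bond and C4-O3 drops to a single bond, and the reacting atoms form a ring of six.

The first thing to establish is how high the climb is. Energies are given in electronic energy at ωB97M-V/def2-TZVP//B3LYP-D3(BJ)/def2-SVP in the gas phase, unless something else is named, and a barrier is counted from the separated molecules. A first figure is a barrier of 19.1 kcal/mol in electronic energy above the separated molecules at B3LYP-D3(BJ)/def2-SVP in the gas phase. The figure to test the estimate against is a barrier of 29.3 kcal/mol in electronic energy above the separated molecules at ωB97M-V/def2-TZVP//B3LYP-D3(BJ)/def2-SVP in the gas phase. The blind forecast of 34.0 kcal/mol for the barrier in electronic energy above the separated molecules at ωB97M-V/def2-TZVP//B3LYP-D3(BJ)/def2-SVP in the gas phase was 4.7 kcal/mol too high.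

What does it cost to bring the two molecules into their shapes at the saddle point? The electronic distortion energy of partner B at B3LYP-D3(BJ)/def2-SVP in the gas phase, 16.0 kcal/mol, is smaller than that of partner A, 41.8 kcal/mol. Between the distorted molecules the calculation has an electronic interaction energy of -38.8 kcal/mol between the two distorted partners at the transition state at B3LYP-D3(BJ)/def2-SVP in the gas phase.

Which molecule gives charge, and which receives it? The charges are IAO charges and the bond orders are of Wiberg's kind, in the IAO basis, at B3LYP-D3(BJ)/def2-SVP. On the orbitals, the gap from the HOMO of partner B to the LUMO of partner A at B3LYP-D3(BJ)/def2-SVP, 7.6 eV, is larger than the gap from the HOMO of partner A to the LUMO of partner B at B3LYP-D3(BJ)/def2-SVP, 5.1 eV. Partner A has given up 0.37 e of charge at the transition state. Where does that charge arrive? O3 carries a charge of -0.35 e on O3 at the reactant end of the path and then a charge of -0.52 e on O3 at the transition state. For C4 the corresponding values are a charge of 0.15 e on C4 at the reactant end of the path and a charge of -0.04 e on C4 at the transition state.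

Now the geometry, one bond at a time. How stretched is the new bond to H5? The optimised structures have a C4-H5 distance of 1.11 Å at the product end of the path and a C4-H5 distance of 1.28 Å at the transition state. The forecast of 1.38 Å for C4-H5 was 0.10 Å too long, which counts as a hit.

And the bond that gives up H1? Here the calculation has an H1-N1 distance of 1.02 Å at the reactant end of the path and an H1-N1 distance of 1.10 Å at the transition state. The forecast of 1.20 Å for H1-N1 was 0.10 Å too long, which counts as a hit.

The two remaining distances in the ring are an H5-C5 distance of 1.52 Å and an O3-H1 distance of 1.47 Å.

Distances alone leave open how far each bond has travelled, and that needs bond orders. The bond order of C4-H5 at the transition state, 0.59, is larger than that of O3-H1, 0.22, and the bond order of H1-N1 at the transition state, 0.68, is larger than that of H5-C5, 0.32. Is there any intermediate on the way? The path has a single stage. As for the sequence, along the path C4-H5 changes before O3-H1. What share of each change has been completed at the saddle point? C4-H5 stands at 61% of its change in bond order at the transition state, and H5-C5 stands at 65% of its change in bond order. O3-H1 stands at 27% of its change in bond order, and H1-N1 stands at 29% of its change in bond order. On average the four forming and breaking bonds stand at 46% of their change in bond order, with a synchronicity of 0.74 at the transition state. The blind forecast that the transition state would be central holds: the transition state is central.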